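Two bonds have to be made and one broken in `[CH2:3]=[O+:6][O-:1].FC(F)C1([OH:7])CCCC1>>FC(F)C1([O:7][CH2:3][O:6][OH:1])CCCC1`: C3-O7 and O1-H7 form, and O7-H7 breaks. The step drawn here, read from left to right, is an addition of the O-H bond of a single water or alcohol molecule across a carbonyl oxide, computed in the gas phase.

The carbonyl oxide `[CH2:3]=[O+:6][O-:1]` is a chain of three atoms: the methylene carbon C3 is drawn doubly bonded to O6, which carries the formal positive charge, and O6 is singly bonded to O1, which carries the formal negative charge. The alcohol `FC(F)C1([OH:7])CCCC1` contains a five-membered carbon ring, and one ring carbon bears both a difluoromethyl group and the hydroxyl group. That hydroxyl group supplies O7 and H7. In the drawn product `FC(F)C1([O:7][CH2:3][O:6][OH:1])CCCC1`, C3 is a methylene group between O6 and O7, O1 bears the former H7, and the formal charges are gone. C3-O6 drops to a single bond. The ring and the difluoromethyl group appear unchanged on both sides.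

The drawing leaves open where the transition state lies, how high the barrier stands and how O1-H7 and O7-H7 change along the path. Following the path takes energies and bond orders. Here the level is B3LYP-D3(BJ)/def2-SVP in the gas phase, energies are told in electronic energy and a barrier is measured from the complex of the two partners, save where something else is named. By bond order is meant the Wiberg bond order in the IAO basis, by charge the IAO charge.

Where does the transition state lie? The transition state is reached at 31% of the stretch of the path in which the bonds change. The atoms to look at there are C3 and O7, O1 and H7: the point at 31% of the stretch of the path in which the bonds change has an electronic energy at B3LYP-D3(BJ)/def2-SVP in the gas phase of 6.4 kcal/mol above the complex of the two partners, with 2.03 Å for C3-O7 (bond order 0.33), 1.48 Å for O1-H7 (0.27), 1.07 Å for O7-H7 (0.61). How high is this barrier? The calculation arrives at a barrier that comes to 6.4 kcal/mol above the complex of the two partners, in electronic energy at B3LYP-D3(BJ)/def2-SVP in the gas phase. Beside it stands a barrier that comes to 6.1 kcal/mol above the complex of the two partners, in electronic energy at ωB97M-V/def2-TZVP//B3LYP-D3(BJ)/def2-SVP in the gas phase.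

How far have the bond changes come at this saddle point? Judged by how far the bond changes have come at the transition state, 24% on average (under 40% early, over 60% late), the transition state is early; the per cent of the stretch says where it lies on the way, which is another measure. Of the two bonds at H7, O1-H7 and O7-H7, which has come further at the transition state? O1-H7 and O7-H7 are about equally far along at the transition state. Do these two bonds change together along the path, or one after the other? Along the path O1-H7 and O7-H7 change together. For the two bonds at H7, O1-H7 reaches half of its change at 41% of the stretch of the path in which the bonds change, and O7-H7 reaches half of its change at 42% of that stretch. For C3-O7, the other new bond, C3-O7 reaches half of its change at 41% of that stretch. The path has a single stage.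

Past the barrier, the bonds to read are again C3-O7, O1-H7 and O7-H7: the point at 96% of the stretch of the path in which the bonds change has an electronic energy at B3LYP-D3(BJ)/def2-SVP in the gas phase of 29.8 kcal/mol below the complex of the two partners, with 1.44 Å for C3-O7 (bond order 0.94), 0.98 Å for O1-H7 (0.80), 1.85 Å for O7-H7 (0.07). The path goes on beyond the point at 96% of that stretch: the energy there is still 5.4 kcal/mol above the minimum at the product end of the path. The step as drawn has a reaction energy of -35.2 kcal/mol between the minima at the two ends of the path, in electronic energy at B3LYP-D3(BJ)/def2-SVP in the gas phase.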